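What can anyone know from the drawing alone, before any calculation: `c1[c:3](nc(Cl)cc1-c1c(nc(N)nc1)C1CC1)[Cl:5].[n-:2]1cccn1>>n1c(cc(c[c:3]1-[n:2]1nccc1)-c1cnc(N)nc1C1CC1)Cl.[Cl-:5]`? The forecaster reasoned that the ring nitrogen and the second chlorine would make C3 electrophilic and help carry the incoming negative charge. What happens here is an attack by an anion at an aromatic carbon that carries a halogen. C3 bears Cl5 and stands next to the ring nitrogen, and the pyrazolide offers N2. C3-N2 forms and C3-Cl5 breaks. The forecaster thought the aminopyrimidine group mildly withdrawing and expected only moderate activation of the ring.

What should that mean for the two bonds? The forecaster pictured a transition state with the forming C3-N2 bond advanced but long. It reasoned that the ring should absorb much of the charge before chloride departs, so C3-Cl5 should be stretched only modestly.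

And what of the height of the step? The forecaster argued that a bare anion should meet a low intrinsic barrier. It reasoned that the pyrazolide would be a delocalized, fairly stabilized nucleophile. It also reasoned that ion-dipole contact would bind the two reactants, and that part of this binding would be lost at the saddle point. The forecaster concluded that this loss would raise the barrier.

What has to be fixed before a number can mean anything? A neural network potential named OrbMol v2 yielded both energies and geometries. Values are gas-phase free energy (1 atm, 298 K, low modes treated after Grimme), counted from the complex of the two partners. The charges and the Wiberg bond orders were taken from GFN2-xTB.

How high, then, is the step? The calculation returns a barrier that comes to 10.1 kcal/mol. The blind forecast of 13.0 kcal/mol for the barrier ended up 2.9 kcal/mol too high. And the step as a whole? Next comes a -30.8 kcal/mol reaction energy from the first minimum to the last, where the products remain together as one complex. The start is one located arrangement of the partners, in one conformer, which need not be the lowest.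

Where does the charge stand? The pyrazolide has given up electron density at the saddle point, and the substrate has taken up electron density at the transition state.

How close have the two reacting atoms come? The optimised structure has C3-N2 at 2.00 Å at the saddle point. The guess of 1.85 Å for C3-N2 ended up 0.15 Å too short. How much bonding goes with that distance? The same structure shows a C3-N2 bond order of 0.38. And the finished bond? It stands at a C3-N2 distance of 1.42 Å at the product end.

What, finally, of the bond to chlorine? The computed structure carries a C3-Cl5 bond order of 0.92 at the saddle. Its length is the remaining question. The geometries show a C3-Cl5 separation of 1.73 Å at the reactant end of the path and a C3-Cl5 distance of 1.78 Å in the transition structure. The forecast of 2.12 Å for C3-Cl5 was 0.34 Å too long. The potential aims to copy ωB97M-V with def2-TZVPD. To match DFT on like steps, the energy of the saddle point was lowered by three tenths of a kcal/mol.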